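Which groups sit on or next to the reacting atoms? The reaction as drawn is `C[C:2](=O)[O:3]/[CH:8]=[N:5]/c1ccccc1Cl>>C[C:2](=O)[N:5](c1ccccc1Cl)[CH:8]=[O:3]`. The step drawn here, read from left to right, is a Mumm rearrangement.

What does the reactant hold at those atoms? Its reacting atoms form a chain of four: C2, O3, C8 and N5. C2 is the carbonyl carbon of an acetyl group: it bears a methyl group and a doubly bound oxygen, and its remaining bond goes to O3. O3 is a bridging oxygen, singly bound to both C2 and C8. C8 bears one hydrogen and a double bond to N5. N5 bears a chlorophenyl group, a six-membered ring with its chlorine on the carbon next to the one bound to N5.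

Which bonds change? N5-C2 forms and O3-C2 breaks, and the acetyl group passes from O3 to N5. Two other bonds change their order. C8-O3 rises to a double bond, and C8-N5 drops to a single bond. The methyl group, the carbonyl oxygen on C2, the hydrogen on C8 and the chlorophenyl group all stay on the atoms that bear them in the reactant.

What is new in the product? In `C[C:2](=O)[N:5]([CH:8]=[O:3])c1ccccc1Cl`, N5 bears three carbon groups: the acetyl group, the chlorophenyl group and a formyl group, which is C8 with its hydrogen and its double bond to O3. Two carbonyl groups now stand on one nitrogen.

Gas phase, electronic energies, barriers from the reactant at its lowest located minimum; the geometries come from B3LYP-D3(BJ)/def2-SVP.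

-0.5 kcal/mol: by so much this step's barrier moves from B3LYP-D3(BJ)/def2-SVP, 18.0 kcal/mol, to B3LYP-D3(BJ)/def2-TZVP, 17.5 kcal/mol. The class's own record, 110 steps computed alike: a median move of -0.1 kcal/mol, eight of ten from -0.6 kcal/mol to +0.5 kcal/mol: this step lies inside that span. The class's median move, -0.1 kcal/mol, is small: what counts on a next step of this class computed alike is the allowance: the barrier at B3LYP-D3(BJ)/def2-SVP with the median added came within 0.6 kcal/mol of the barrier at B3LYP-D3(BJ)/def2-TZVP in eight of ten or more of these steps. This step's own sum, 17.9 kcal/mol, misses its barrier at B3LYP-D3(BJ)/def2-TZVP by 0.4 kcal/mol: within the allowance; taken as it is, the barrier at B3LYP-D3(BJ)/def2-SVP misses that at B3LYP-D3(BJ)/def2-TZVP by 0.5 kcal/mol; this step is itself among the 110 steps counted.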